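`COC(=O)C[S@:9](=O)[O:8][CH2:2][C:4]#[C:3]C`

Five atoms form the ring in which the bonds change: read around it, the chain runs from S9 to O8, C2, C4 and C3, and back to S9. The reaction as drawn is `COC(=O)C[S@:9](=O)[O:8][CH2:2][C:4]#[C:3]C>>COC(=O)C[S:9](=O)([C:3](C)=[C:4]=[CH2:2])=[O:8]`. As drawn, from left to right, this step is a [2,3] rearrangement of a propargyl sulfinate to an allenyl sulfone.

On the left, S9 carries O8, and O8 is joined to the methylene carbon C2. C2 is bonded to C4, and C4 is tied to C3 by a triple bond, with a methyl group on C3. S9 also bears a second oxygen and a methylene group that leads to the methyl ester, and both are still in place on the right. S9 has three neighbours on the left and four on the right. On the right, C3 is bonded to S9 and keeps its methyl group, C2, C4 and C3 make up an allene with C2 as its terminal methylene, and O8 is a sulfonyl oxygen with no link to C2. Reading the two drawings against each other, C3-S9 forms and C2-O8 breaks. Around them, C4-C2 rises to a double bond, O8-S9 rises to a double bond, and C3-C4 is drawn triple on the left and double on the right.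

The drawings leave open the order of these changes, the place of the transition state and the height of the barrier. What follows is electronic energy at B3LYP-D3(BJ)/def2-SVP in the gas phase, with each barrier counted from the minimum at the reactant end of the path, wherever nothing else is named. By bond order is meant the Wiberg bond order in the IAO basis, by charge the IAO charge.

Do C3-S9 and C2-O8 change together or one after the other? Along the path C2-O8 changes before C3-S9. At what point does each of them reach the middle of its change? C2-O8 reaches half of its change at 33% of the stretch of the path in which the bonds change, and C3-S9 reaches half of its change at 50% of that stretch.

The distances to look at on the climb are those of C3 to S9 and of C2 to O8. In the calculation, once 25% of the stretch of the path in which the bonds change lies behind, the electronic energy at B3LYP-D3(BJ)/def2-SVP in the gas phase has come to 30.3 kcal/mol above the minimum at the reactant end of the path; C3-S9 measures 2.47 Å (bond order 0.16), C2-O8 measures 1.81 Å (0.61).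

Where does the transition state lie? The transition state comes at 36% of the stretch of the path in which the bonds change. How high is it? The calculation gives a barrier of 32.4 kcal/mol above the minimum at the reactant end of the path, in electronic energy at B3LYP-D3(BJ)/def2-SVP in the gas phase. Beside it stands a barrier of 31.8 kcal/mol above the minimum at the reactant end of the path, in electronic energy at ωB97M-V/def2-TZVP//B3LYP-D3(BJ)/def2-SVP in the gas phase. Which of the two bonds has come further at that point? At the transition state, C2-O8 is further along than C3-S9. How far have the bonds changed at the transition state? At the transition state the two forming and breaking bonds stand, on average, at 45% of their change in bond order; under 40% counts as early and over 60% as late, so it is central; the per cent of the stretch measures something else, the place on the way. The path has a single stage.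

Then C3-S9 and C2-O8 are the bonds to look at. On the computed path, once 73% of the stretch of the path in which the bonds change lies behind, the electronic energy at B3LYP-D3(BJ)/def2-SVP in the gas phase has come to 21.2 kcal/mol above the minimum at the reactant end of the path; C3-S9 measures 2.09 Å (bond order 0.54), C2-O8 measures 2.41 Å (0.08). At 73% of that stretch the path is not yet at its end: the energy there lies 22.4 kcal/mol above the minimum at the product end of the path. The calculation closes the step with a reaction energy that comes to -1.2 kcal/mol between the minima at the two ends of the path, in electronic energy at B3LYP-D3(BJ)/def2-SVP in the gas phase. Oxidised sulfur needs a larger basis than def2-SVP. With the geometries unchanged, a better level, ωB97M-V/def2-TZVP, gives this step a reaction energy of -13.1 kcal/mol.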